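`C/[C:5]([CH3:9])=[C:8](\c1ccc([N+](=O)[O-])cc1)[CH:3]=[O:7]`

H9-O7 has to be made and H9-C9 has to be broken in `C/[C:5]([CH3:9])=[C:8](\c1ccc([N+](=O)[O-])cc1)[CH:3]=[O:7]>>C[C:5](=[CH2:9])/[C:8](c1ccc([N+](=O)[O-])cc1)=[CH:3]\[OH:7]`. The step drawn here, read from left to right, is a [1,5] sigmatropic shift of hydrogen from a methyl group, cis to the carbonyl group, to the oxygen of an enone or enal, giving a dienol.

The starting molecule `C[C:5]([CH3:9])=[C:8]([CH:3]=[O:7])c1ccc([N+](=O)[O-])cc1` is an enal. Its carbonyl group is made up of C3 and O7, and C3 carries one hydrogen of its own besides its bond to C8. C8 is doubly bonded to C5 and bears a phenyl ring with a nitro group para to C8. C5 carries two methyl groups. One of them is C9, with H9 among its three hydrogens, and as drawn it stands cis to C3 across the C5-C8 double bond; the other, unlabelled methyl group stands cis to the aryl ring. H9 passes from C9 to O7. C9-C5 rises to a double bond, which leaves C9 as a methylene end with two hydrogens. C5-C8 drops to a single bond. C8-C3 rises to a double bond. C3-O7 drops to a single bond, and O7 ends up as the oxygen of a hydroxyl group on C3. In the dienol `[CH2:9]=[C:5](C)/[C:8](=[CH:3]\[OH:7])c1ccc([N+](=O)[O-])cc1`, that hydroxyl group stands cis to C5 across the C8-C3 double bond, and the aryl ring on C8 stands cis to the hydrogen on C3.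

Nothing was optimised in a solvent model: the gas-phase geometries are kept, and the energy in such a model is computed on them as they are; a barrier is counted from the reactant at its lowest located minimum; barriers are told in electronic energy, at B3LYP-D3(BJ)/def2-SVP. This step's barrier is 24.8 kcal/mol in the gas phase and 25.3 kcal/mol in a conductor-like polarizable continuum model of acetonitrile; the shift with the change of medium is +0.5 kcal/mol. Across the 169 steps counted in this class, the median shift of the barrier is +1.1 kcal/mol; eight of ten lie between +0.7 kcal/mol and +1.5 kcal/mol; this step belongs to those counted and lies below that span. When a further step of the class is taken up, the class's rule gives that step's barrier in the conductor-like model of acetonitrile as the one in the gas phase plus 1.1 kcal/mol, in most cases within 0.4 kcal/mol, the span's greatest distance from the median; the margin is on the shift alone, not on how true the continuum model is. Carried out on this step, the rule gives 24.8 kcal/mol plus 1.1 kcal/mol, that is 25.9 kcal/mol; computed in the conductor-like model of acetonitrile, the barrier is 25.3 kcal/mol; the gap, 0.6 kcal/mol, lies outside the margin; with nothing added the gap would be 0.5 kcal/mol: on this step the rule does worse than leaving the barrier as it is.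

How often such an estimate holds was counted on some computed cases of the class; for further cases it may hold less often.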